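In the reactant `C[CH2:7][C:3](=[O:8])[CH:2](O)[OH:5]` the carbonyl carbon C3, with its oxygen O8, stands between two neighbours. C7 bears a methyl group and H7. C2 bears two hydroxyl groups, one of them O5-H5. The step leads to `O[CH:2]=[O:5]` and the enol `C/[CH:7]=[CH:3]/[OH:8]`. Two bonds form, O8-H5 and C3-H7. Three break, O5-H5, C2-C3 and C7-H7. C2-O5 rises to a double bond, C7-C3 rises to a double bond and C3-O8 drops to a single bond. H5 thus passes from O5 to O8, and H7 passes from C7 to C3.

The forecaster reasoned that the two hydrogen transfers would differ in character. The shift of H5 from O5 to O8 was expected to be easy and to drive the departure of the C2 fragment. The move of H7 was expected to become favourable only once C3 had lost C2. The forecaster concluded that O8-H5 would change before C3-H7. H7 would then move only after the saddle point, which would give a path in two stages. The transition state was expected to lie roughly midway. The forecaster judged that breaking a carbon-carbon bond while disrupting the carbonyl group would be costly.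

Unless something else is named, an energy here is an electronic energy at B3LYP-D3(BJ)/def2-SVP in the gas phase, and a barrier is counted from the minimum at the reactant end of the path. Throughout, bond orders are Wiberg bond orders in the IAO basis and charges are IAO charges.

Where does the transition state lie? The transition state lies at 47% of the stretch of the path in which the bonds change. The atoms to watch are H7 between C7 and C3 and H5 between O5 and O8: at 47% of the stretch of the path in which the bonds change the electronic energy at B3LYP-D3(BJ)/def2-SVP in the gas phase is 73.4 kcal/mol above the minimum at the reactant end of the path, with O8-H5 at 1.53 Å (bond order 0.21), C3-H7 at 1.16 Å (0.68), O5-H5 at 1.04 Å (0.65), C2-C3 at 1.77 Å (0.63), C7-H7 at 1.80 Å (0.20).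

For the height of the saddle, the calculation gives a barrier in electronic energy above the minimum at the reactant end of the path at ωB97M-V/def2-TZVP//B3LYP-D3(BJ)/def2-SVP in the gas phase that comes to 79.1 kcal/mol. Beside it stands a barrier in electronic energy above the minimum at the reactant end of the path at B3LYP-D3(BJ)/def2-SVP in the gas phase that comes to 73.4 kcal/mol. The blind forecast of 62.0 kcal/mol for the barrier in electronic energy above the minimum at the reactant end of the path at B3LYP-D3(BJ)/def2-SVP in the gas phase came out 11.4 kcal/mol too low. Regarding the position of the saddle point, the blind forecast that the transition state would be central holds: the several forming and breaking bonds have made 44% of their change in bond order at the transition state, on average: by that measure (under 40% early, over 60% late) it is central; where it lies on the way, in per cent of the stretch, is another measure.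

Do the bonds change together or one after the other? The blind forecast that O8-H5 would change before C3-H7 along the path does not hold: along the path O8-H5 lags behind C3-H7. In the computed path, C3-H7 reaches half of its change at 33% of the stretch of the path in which the bonds change, and O8-H5 reaches half of its change at 67% of that stretch. For the hydrogen leaving C7, along the path C7-H7 changes before O8-H5. On the two bonds to H5, along the path O5-H5 and O8-H5 change together. The carbon skeleton enters through C2-C3: along the path C2-C3 lags behind C3-H7. The blind forecast that the path would run in two stages does not hold: the path has a single stage.

The bonds to look at next are C2-C3 and O5-H5: at 97% of the stretch of the path in which the bonds change the electronic energy at B3LYP-D3(BJ)/def2-SVP in the gas phase is 31.1 kcal/mol above the minimum at the reactant end of the path, with O8-H5 at 0.97 Å (bond order 0.75), C3-H7 at 1.09 Å (0.90), O5-H5 at 1.64 Å (0.11), C2-C3 at 2.19 Å (0.12), C7-H7 at 2.06 Å (0.01). The point at 97% of that stretch is not the path's end: its energy stands 26.4 kcal/mol above the minimum at the product end of the path. The step comes with a 4.7 kcal/mol reaction energy in electronic energy between the minima at the two ends of the path at B3LYP-D3(BJ)/def2-SVP in the gas phase.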